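`COC[C@H:9](C)[C:1](=O)[N:4]=[N+:2]=[N-:6]>>COC[C@H:9](C)[N:4]=[C:1]=O.[N:2]#[N:6]`

`COC(=O)C[C@H:9](C)[C:1](=O)[N:4]=[N+:2]=[N-:6]>>COC(=O)C[C@H:9](C)[N:4]=[C:1]=O.[N:2]#[N:6]`

As drawn, from left to right, either reaction is a Curtius rearrangement.

One group separates the two starting materials, and it stands on C9: the methoxymethyl member carries a methoxymethyl group there, the (methoxycarbonyl)methyl member a (methoxycarbonyl)methyl group, whose methylene carbon is bonded to C9 and to the carbonyl carbon of a methyl ester. Everything else in the drawings is shared. Each starting material is an acyl azide: C1 is a carbonyl carbon bonded to C9 and to N4, and N4 starts a chain of three nitrogens that runs on through N2 to N6. C9 is a stereocentre bearing one hydrogen, a methyl group and the varied group, and its fourth bond goes to C1. The same bonds change in both reactions. C9-N4 forms, C9-C1 breaks and N4-N2 breaks. C1-N4 rises to a double bond, and N2-N6 to a triple bond. The varied group sits directly on C9, the atom that gains one bond and loses another. The products of each member are an isocyanate and dinitrogen. In the isocyanate, N4 is bonded to C9 and doubly bonded to C1, C1 keeps its oxygen, and C9 still bears the varied group. The dinitrogen is made of N2 and N6.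

Each structure is the one optimised at B3LYP-D3(BJ)/def2-SVP, whatever the level of its energy; the barriers are given in electronic energy, in the gas phase; which barrier is the lower is said only for gaps over 1.0 kcal/mol; either member's barrier starts from the reactant at its lowest located minimum.

At B3LYP/def2-SVP, the methoxymethyl member has a barrier of 36.7 kcal/mol and the (methoxycarbonyl)methyl member one of 35.6 kcal/mol: the (methoxycarbonyl)methyl member has the lower barrier, by 1.1 kcal/mol.

For the methoxymethyl member the barrier at B3LYP-D3(BJ)/def2-SVP is 35.7 kcal/mol, for the (methoxycarbonyl)methyl member it is 36.1 kcal/mol: 0.4 kcal/mol apart, and so too close to call.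

Going from B3LYP/def2-SVP to B3LYP-D3(BJ)/def2-SVP, the barrier of the methoxymethyl member moves by -1.0 kcal/mol, that of the (methoxycarbonyl)methyl member by +0.5 kcal/mol; the gap, the (methoxycarbonyl)methyl member's barrier less the methoxymethyl member's, goes from -1.1 kcal/mol to +0.4 kcal/mol: a move of 1.5 kcal/mol.

Over 238 counted pairs, made of 183 reactions of this class, the same change of level moves a barrier by 0.4 kcal/mol in the median and a pair's gap by 0.2 kcal/mol, sizes without sign; eight of ten gaps move by 1.0 kcal/mol or less; taken over the 111 pairs whose gap is called at B3LYP/def2-SVP: the same order at B3LYP-D3(BJ)/def2-SVP in 90, the other order in none, too close to call in 21; this pair is among those counted.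

With a further pair of the class in view, the gap at B3LYP-D3(BJ)/def2-SVP is usually found within 1.0 kcal/mol of the gap at B3LYP/def2-SVP; against a gap's 0.2 kcal/mol, a barrier's own median move is 0.4 kcal/mol: twice as much or more; the 1.0 kcal/mol comes from the spread of the gaps' moves and says nothing of the error of either level.

This pair's gap moves by 1.5 kcal/mol, beyond the allowance of 1.0 kcal/mol; the pair's order, called at B3LYP/def2-SVP, comes too close to call at B3LYP-D3(BJ)/def2-SVP.

How often such an estimate holds was counted on some computed cases of the class; for further cases it may hold less often.

On the same geometries the more reliable ωB97M-V/def2-TZVP gives barriers of 27.9 kcal/mol for the methoxymethyl member and 27.8 kcal/mol for the (methoxycarbonyl)methyl member.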